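A: The drawing: `CCC[N@@H+:11]([C@H](c1ccnc(Nc2ccc(C#N)cc2)n1)c1ccccc1Cl)[C@:10](C)(Oc1ccccc1)[O-:9].[nH:6]1[c:3](=[O:5])cccc1>>c1([C@H](c2ccccc2Cl)[N:11](CCC)[C@:10]([OH:9])(C)Oc2ccccc2)ccnc(n1)Nc1ccc(C#N)cc1.[OH:5][c:3]1[n:6]cccc1`. On seeing these structures the forecaster thought of a shuttle: the pyridone should give H6 from N6 to O9 and take H11 from N11 onto O5.

B: Before the shuttle, what is drawn?

A: The change drawn is a proton relay through 2-pyridone which converts a zwitterionic tetrahedral adduct into the neutral one. On the left, C10 carries a methyl group, a phenoxy oxygen, O9 and N11. N11 bears H11 and a positive formal charge, and O9 bears a negative formal charge. The pyridone is a six-membered ring in which N6 bears H6 and its neighbour C3 bears O5. On the right, O9 bears the former H6, O5 bears the former H11, N11 and N6 carry no hydrogen, and the formal charges are gone. O9-H6 and H11-O5 form; N11-H11 and N6-H6 break.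

B: What did the forecaster make of the energy?

A: The forecaster reasoned that the separated charges would be poorly stabilised in the gas phase. It expected neutralising them to pay even for the hydroxypyridine, which it mistook for the less favourable tautomer (in the gas phase the free hydroxy form is slightly more stable than the pyridone). It thought so strongly driven a step should keep the barrier down.

B: What would any barrier be made of, then?

A: The forecaster assumed the height would come mostly from pressing the heavy atoms together. It also judged the ammonium to be rather acidic.

B: And where would H6 stand at the transition state?

A: The forecaster reasoned that O9 would be the strongest base present. It expected O9 to pull on H6, with N6-H6 clearly stretched at the saddle point.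

B: Does H11 get the same treatment?

A: H11 was thought to move in response as the pyridone developed anionic character. The forecaster expected H11-O5 to remain somewhat longer than a fully shared distance.

B: Then to the calculation. What kind is it?

A: Both energies and geometries stem from OrbMol v2, which is a neural network potential. Barriers start from the minimum at the start of the path, as gas-phase electronic energy; at the start of the path the molecules form a single complex.

B: How large is the barrier?

A: The calculation yields a 3.9 kcal/mol barrier. The blind forecast of 3.0 kcal/mol for the barrier proved 0.9 kcal/mol too low. One conformer and arrangement of the partners was followed, and a lower one may exist.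

B: And the energy of the step as a whole?

A: The step comes out with a -3.2 kcal/mol reaction energy from the first minimum to the last, where the products lie together as one complex.

B: Now the geometry, beginning with the bond that gives up H6.

A: The pyridone shows N6-H6 at 1.05 Å at the reactant end and an N6-H6 distance of 1.35 Å at the saddle point. The forecast of 1.30 Å for N6-H6 turned out 0.05 Å too short.

B: What about the oxygen that receives H6?

A: On that side, the computed structures have O9-H6 measuring 1.15 Å at the saddle point and an O9-H6 distance of 0.99 Å at the path's product end.

B: Lengths are one measure. What do the bond orders say?

A: Wiberg bond orders are those of GFN2-xTB. Around H6 the saddle point shows an N6-H6 bond order of 0.36 at the saddle beside an O9-H6 bond order of 0.51.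

B: Around H11?

A: There the same structure shows an N11-H11 bond order of 0.70 beside an H11-O5 bond order of 0.19.

B: Do the carbon-oxygen bonds have numbers too?

A: At O9 and O5 they show a C10-O9 bond order of 1.12 and an O5-C3 bond order of 1.39.

B: That leaves the lengths around H11.

A: On the nitrogen side, the reactant structure has an N11-H11 length of 1.05 Å at the path's start. At the saddle point, the calculation places an N11-H11 distance of 1.10 Å at the saddle and an H11-O5 distance of 1.49 Å in the transition structure. The guess of 1.35 Å for H11-O5 proved 0.14 Å too short. The potential aims to copy ωB97M-V with def2-TZVPD. To match DFT on steps of this kind, the energy of the saddle point was lowered by three tenths of a kcal/mol. Zero-point energy is not part of the electronic energies, while a hydrogen moves in this step.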